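I start with what is drawn: `N/C=N\[C:3](=[CH2:2])[NH:5][OH:9]`. C3 is the hub. It carries the terminal methylene C2 through a double bond, the nitrogen N5, and the imine nitrogen of the amidine arm. N5 bears a hydrogen of its own and the oxygen O9. O9 bears H9.

Now the product, `NC=[N+]=[C:3]([CH3:2])[NH:5][O-:9]`. The former H9 sits on C2, and C2 has become a methyl group. O9 is left with a negative formal charge. The positive formal charge lands on the amidine nitrogen next to C3.

I commit to the bond list. O9-H9 breaks. C2-H9 forms. C3-C2 drops to a single bond, and the bond from C3 to the amidine nitrogen rises to a double bond. That is one hydrogen moving from oxygen to carbon within one molecule.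

What path does H9 take? I count the atoms: H9, O9, N5, C3, C2, and back to H9. At the saddle point the reacting atoms form a ring of five.

The geometries come next. The saddle point and the minima on both sides of it were optimised at B3LYP-D3(BJ)/def2-SVP. All other levels are single points on those geometries. Before any energy I fix the convention: barriers are counted from the minimum at the reactant end of the path; unless something else is named they are given in electronic energy, in the gas phase, at B3LYP-D3(BJ)/def2-SVP.

How high is the climb at the geometry's own level? The calculation gives a barrier of 21.2 kcal/mol in electronic energy above the minimum at the reactant end of the path at B3LYP-D3(BJ)/def2-SVP in the gas phase. And across the step it gives a reaction energy of -10.6 kcal/mol in electronic energy between the minima at the two ends of the path at B3LYP-D3(BJ)/def2-SVP in the gas phase.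

What does the dispersion term do to this barrier? I keep the functional and the basis set and take the term away, and the calculation gives a barrier of 21.1 kcal/mol in electronic energy above the minimum at the reactant end of the path at B3LYP/def2-SVP//B3LYP-D3(BJ)/def2-SVP in the gas phase. Put as a shift, at B3LYP-D3(BJ)/def2-SVP, in electronic energy, the D3(BJ) dispersion term moves the barrier, counted from the minimum at the reactant end of the path, by 0.1 kcal/mol, which counts as about the same.

Now I change functional and basis set. How far does the number move? For the next functional the calculation gives a barrier of 26.7 kcal/mol in electronic energy above the minimum at the reactant end of the path at M06-2X/def2-TZVP//B3LYP-D3(BJ)/def2-SVP in the gas phase. As a shift, going from B3LYP-D3(BJ)/def2-SVP to M06-2X/def2-TZVP//B3LYP-D3(BJ)/def2-SVP, in electronic energy in the gas phase, raises the barrier, counted from the minimum at the reactant end of the path, by 5.5 kcal/mol. Across the step the calculation gives a reaction energy of -3.3 kcal/mol in electronic energy between the minima at the two ends of the path at M06-2X/def2-TZVP//B3LYP-D3(BJ)/def2-SVP in the gas phase.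

One functional remains. Here the calculation gives a barrier of 25.3 kcal/mol in electronic energy above the minimum at the reactant end of the path at ωB97M-V/def2-TZVP//B3LYP-D3(BJ)/def2-SVP in the gas phase. Against the geometry's own level, going from B3LYP-D3(BJ)/def2-SVP to ωB97M-V/def2-TZVP//B3LYP-D3(BJ)/def2-SVP, in electronic energy in the gas phase, raises the barrier, counted from the minimum at the reactant end of the path, by 4.1 kcal/mol. For the step as a whole the calculation gives a reaction energy of -3.2 kcal/mol in electronic energy between the minima at the two ends of the path at ωB97M-V/def2-TZVP//B3LYP-D3(BJ)/def2-SVP in the gas phase.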